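What sits on the reacting atoms? The step is drawn as `C/[C:2](=[S+]/[C-:5](c1ccoc1)c1ccoc1)[CH3:9]>>C[C:2](S[CH:5](c1ccoc1)c1ccoc1)=[CH2:9]`. C5 bears two furyl rings and a formal negative charge. It is bonded to a sulfur with a formal positive charge, and that sulfur is doubly bonded to C2. C2 also bears a methyl group and C9, a second methyl carbon that holds H9. Which bonds must change? H9-C5 forms and H9-C9 breaks, while C9-C2 rises to a double bond and the bond from C2 to sulfur drops to a single bond. The step drawn here, read from left to right, is a 1,4-shift of a hydrogen in a thiocarbonyl ylide, from an alkyl group on one ylide carbon to the other ylide carbon, giving a vinyl sulfide.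

What could one say of this step before any calculation? The forecaster reasoned that the two furyl rings would delocalize the charge on C5 and make it a softer base. It reasoned that this would raise the barrier. The forecaster thought the positive sulfur centre would make the hydrogens on C9 acidic. It expected a bent path for H9 to cost some energy. The forecaster argued that the loss of charge separation and the gain of a strong carbon-hydrogen bond should make the step downhill.

What must be fixed before a barrier can be quoted at all? Energies are given in electronic energy at ωB97M-V/def2-TZVP//B3LYP-D3(BJ)/def2-SVP in the gas phase, unless something else is named, and a barrier is counted from the reactant at its lowest located minimum. The calculation gives a 17.8 kcal/mol barrier in electronic energy above the reactant at its lowest located minimum at ωB97M-V/def2-TZVP//B3LYP-D3(BJ)/def2-SVP in the gas phase. The blind forecast of 24.0 kcal/mol for the barrier in electronic energy above the reactant at its lowest located minimum at ωB97M-V/def2-TZVP//B3LYP-D3(BJ)/def2-SVP in the gas phase lies 6.2 kcal/mol over the calculated value.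

Is that bare electronic figure the one to quote? Zero-point energy is the vibrational energy that a molecule keeps even in its lowest state. With that term included, the step stands at a 15.3 kcal/mol barrier in electronic energy with zero-point energy above the reactant at its lowest located minimum at ωB97M-V/def2-TZVP//B3LYP-D3(BJ)/def2-SVP in the gas phase. What does enthalpy say? Its entry is a 14.9 kcal/mol barrier in enthalpy above the reactant at its lowest located minimum at ωB97M-V/def2-TZVP//B3LYP-D3(BJ)/def2-SVP in the gas phase. The next question concerns free energy, and here the step has a 15.3 kcal/mol barrier in free energy (harmonic, 1 atm) above the reactant at its lowest located minimum at ωB97M-V/def2-TZVP//B3LYP-D3(BJ)/def2-SVP in the gas phase. What of the low modes? Their treatment yields a 15.4 kcal/mol barrier in free energy (low modes after Grimme, 1 atm) above the reactant at its lowest located minimum at ωB97M-V/def2-TZVP//B3LYP-D3(BJ)/def2-SVP in the gas phase. And the standard state? A change of it leaves two figures, a 15.3 kcal/mol barrier in free energy (harmonic, 1 M) above the reactant at its lowest located minimum at ωB97M-V/def2-TZVP//B3LYP-D3(BJ)/def2-SVP in the gas phase and a 15.4 kcal/mol barrier in free energy (low modes after Grimme, 1 M) above the reactant at its lowest located minimum at ωB97M-V/def2-TZVP//B3LYP-D3(BJ)/def2-SVP in the gas phase.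

Does the answer depend on the method used for the energies? Keeping the structures of the saddle point and of the minima on both sides as B3LYP-D3(BJ)/def2-SVP gave them, the barrier in electronic energy above the reactant at its lowest located minimum in the gas phase is 18.7 kcal/mol at B3LYP-D3(BJ)/def2-SVP, 19.2 kcal/mol at B3LYP-D3(BJ)/6-31G(d), 17.6 kcal/mol at M06-2X/6-31G(d) and 17.8 kcal/mol at ωB97M-V/def2-TZVP. How far does each of the two other methods move from the one that supplied the geometries? In electronic energy in the gas phase, the change from B3LYP-D3(BJ)/def2-SVP to B3LYP-D3(BJ)/6-31G(d)//B3LYP-D3(BJ)/def2-SVP moves the barrier, counted from the reactant at its lowest located minimum, by 0.5 kcal/mol, which counts as about the same. In electronic energy in the gas phase, the change from B3LYP-D3(BJ)/def2-SVP to M06-2X/6-31G(d)//B3LYP-D3(BJ)/def2-SVP lowers the barrier, counted from the reactant at its lowest located minimum, by 1.1 kcal/mol.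

Where does the step lead, once H9 has reached C5? The product is the vinyl sulfide `C=C(C)SC(c1ccoc1)c1ccoc1`. The step has a reaction energy in electronic energy between the minima at the two ends of the path at ωB97M-V/def2-TZVP//B3LYP-D3(BJ)/def2-SVP in the gas phase that comes to -31.9 kcal/mol. The path also has a reaction energy in electronic energy between the minima at the two ends of the path at B3LYP-D3(BJ)/def2-SVP in the gas phase that comes to -24.6 kcal/mol. The two sides show a reaction energy in electronic energy between the separate, relaxed molecules of the two sides at ωB97M-V/def2-TZVP//B3LYP-D3(BJ)/def2-SVP in the gas phase that comes to -31.9 kcal/mol. The blind forecast of -33.0 kcal/mol for the reaction energy in electronic energy between the separate, relaxed molecules of the two sides at ωB97M-V/def2-TZVP//B3LYP-D3(BJ)/def2-SVP in the gas phase lies 1.1 kcal/mol under the calculated value and counts as a hit.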